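What has to be known before anything can be said about `Cc1ccc([N:6]=[N+:7]=[N-:3])cc1.O=[N+]([O-])[CH:9]=[CH2:2]>>Cc1ccc([N:6]2[N:7]=[N:3][CH2:2][C@H:9]2[N+](=O)[O-])cc1`? The forecaster reasoned that the main interaction would be donation from N3 into C2. It concluded that C2 would be the most electrophilic site because the nitro group would drain the alkene. It reasoned that N6-C9 would lag because that bond would join two comparatively electron-rich centres. The forecaster expected N3-C2 to be fairly short at the transition state and N6-C9 to be clearly longer. For the barrier, the azide would have to bend and the aryl ring would give up part of its conjugation with the azide. The forecaster argued that the nitro group would offset some of that cost. The forecaster expected the step to release energy, and it inferred an early transition state from that.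

What can be read off the drawing alone? The step drawn here, read from left to right, is a 1,3-dipolar cycloaddition of an azide to an alkene. Partner A is `Cc1ccc([N:6]=[N+:7]=[N-:3])cc1`, which bears N3, N6 and N7, and partner B is `[CH2:2]=[CH:9][N+](=O)[O-]`, which bears C2 and C9. N6 carries the aryl ring with its methyl group, C9 carries the nitro group, and C2 is the bare methylene end. N6 binds C9 and N3 binds C2, so a five-membered ring of N6, N7, N3, C2 and C9 closes in the product. N6-N7 and C9-C2 each drop to a single bond.

Two lengths have to be known at the saddle point. Start with the bond to the methylene end. How close have the atoms come there? The optimised structure has N3-C2 measuring 1.98 Å at the transition state; the forecast of 2.15 Å for N3-C2 proved 0.17 Å too long. The second new bond of the ring needs the same question. There the calculation has N6-C9 measuring 2.19 Å; the forecast of 2.55 Å for N6-C9 proved 0.36 Å too long. What does a finished bond measure in this ring? The product supplies the yardstick, with N3-C2 measuring 1.47 Å at the product end of the path and N6-C9 measuring 1.43 Å.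

How much bond is present at those distances, then? The terms have to be fixed before that can be asked: bond orders are Wiberg bond orders in the IAO basis and charges are IAO charges, at B3LYP-D3(BJ)/def2-SVP. The saddle point carries an N3-C2 bond order of 0.46 at the transition state and an N6-C9 bond order of 0.30. On the scale of the whole path, N3-C2 stands at 45% of its change in bond order, and N6-C9 stands at 29% of its change in bond order. The two forming bonds have made 37% of their change in bond order on average. And the bonds inside the partners? The calculation has an N6-N7 bond order of 1.40, a C9-C2 bond order of 1.46 and an N7-N3 bond order of 2.07. Does the motion across the saddle involve both new bonds? The saddle point has a single imaginary frequency of 414i cm-1, and N3-C2 makes up 68% of the stretching of the two forming bonds in the imaginary mode. How many stages are there? The path has a single stage. Where on the path does the saddle point lie? The blind forecast that the transition state would be early holds: the saddle point is early.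

That leaves the cost, and the convention has to come before any figure: unless the sentence names something else, read every energy as electronic energy at ωB97M-V/def2-TZVP on geometries from B3LYP-D3(BJ)/def2-SVP in the gas phase and every barrier as measured from the separated molecules. What does it take to bring each partner into shape? Partner A needs 23.0 kcal/mol of electronic energy to distort partner A into its transition-state shape at B3LYP-D3(BJ)/def2-SVP in the gas phase. Partner B asks for 8.3 kcal/mol of electronic energy to distort partner B into its transition-state shape at B3LYP-D3(BJ)/def2-SVP in the gas phase. What do the distorted partners offer each other? Between them stands an electronic interaction energy of -21.7 kcal/mol between the two distorted partners at the transition state at B3LYP-D3(BJ)/def2-SVP in the gas phase. And the step as a whole? The calculation has a reaction energy that comes to -32.0 kcal/mol in electronic energy between the separate, relaxed molecules of the two sides at ωB97M-V/def2-TZVP//B3LYP-D3(BJ)/def2-SVP in the gas phase. How high is the climb itself? A first figure is a barrier that comes to 9.5 kcal/mol in electronic energy above the separated molecules at B3LYP-D3(BJ)/def2-SVP in the gas phase. The second figure is a barrier that comes to 16.0 kcal/mol in electronic energy above the separated molecules at ωB97M-V/def2-TZVP//B3LYP-D3(BJ)/def2-SVP in the gas phase. The blind forecast of 15.0 kcal/mol for the barrier in electronic energy above the separated molecules at ωB97M-V/def2-TZVP//B3LYP-D3(BJ)/def2-SVP in the gas phase proved 1.0 kcal/mol too low, which counts as a hit.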